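The reactant `[CH2:11]=[CH:7][CH2:3][O:1][c:8]1cc[cH:10][c:4](-c2cc(F)cc(F)c2)[cH:5]1` is a benzene ring with two substituents. C8 carries O1, and O1 carries the allyl chain: C3 is the methylene end bonded to O1, C7 is the middle carbon and C11 is the terminal carbon. C5, a ring carbon bearing a hydrogen, lies between C8 and C4. C4 carries the difluorophenyl ring, and C10 is its other neighbour in the central ring. In the product `[CH2:3]=[CH:7][CH2:11][C@@H:5]1[C:8](=[O:1])C=C[CH:10]=[C:4]1c1cc(F)cc(F)c1`, C8 is a carbonyl carbon, and C5 is a stereocentre that keeps its hydrogen and bears the allyl chain through C11.

The structures fix the changes. C5-C11 forms and O1-C3 breaks. C8-O1 and C3-C7 each rise to a double bond, and C7-C11 drops to a single bond. In the central ring, C10-C4 rises to a double bond, while C4-C5 and C5-C8 drop to single bonds. At the transition state, six of the labelled atoms form a ring in a boat shape, and a bond that changes lies outside that ring.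

The forecaster reasoned that the step would be a Claisen rearrangement, with six electrons moving in a cyclic array over O1, C3, C7, C11, C5 and C8. The forecaster concluded that this one shift would govern the whole motion and that the path would have a single stage through one transition state. O1-C3 was expected to break slightly ahead of the formation of C5-C11. The forecaster argued that the aryl ring and the oxygen lone pairs would stabilise the cleavage. The allyl fragment was expected to be somewhat detached before the new bond was well formed. The forecaster thought that the lost aromatic character of the ring would be the main cost of the step. The boat arrangement should add to that cost, and the barrier would have to carry both. The forecaster judged that this loss and the detached allyl fragment would put the transition state midway between reactant and product.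

For the calculation, the level is B3LYP-D3(BJ)/def2-SVP in the gas phase and the energies are given in electronic energy, unless something else is named; a barrier is counted from the minimum at the reactant end of the path. Throughout, the bond orders are of Wiberg's kind, in the IAO basis.

The atoms to watch are C11 and C5 at one end of the allyl chain and C3 and O1 at the other. At 51% of the stretch of the path in which the bonds change the electronic energy at B3LYP-D3(BJ)/def2-SVP in the gas phase is 36.7 kcal/mol above the minimum at the reactant end of the path, with C5-C11 at 2.30 Å (bond order 0.30), O1-C3 at 2.15 Å (0.30).

Where does the transition state lie? The transition state comes at 55% of the stretch of the path in which the bonds change. As to its position, the blind forecast that the transition state would be central holds: judged by how far the bond changes have come, the transition state is central.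

The saddle point stands at a barrier in electronic energy above the minimum at the reactant end of the path at B3LYP-D3(BJ)/def2-SVP in the gas phase that comes to 36.9 kcal/mol, alongside a barrier in electronic energy above the minimum at the reactant end of the path at ωB97M-V/def2-TZVP//B3LYP-D3(BJ)/def2-SVP in the gas phase that comes to 44.0 kcal/mol. Concerning the height, the blind forecast of 36.0 kcal/mol for the barrier in electronic energy above the minimum at the reactant end of the path at B3LYP-D3(BJ)/def2-SVP in the gas phase was 0.9 kcal/mol too low, which counts as a hit.

What do the same two contacts show on the product side of the saddle point? At 77% of the stretch of the path in which the bonds change the electronic energy at B3LYP-D3(BJ)/def2-SVP in the gas phase is 32.9 kcal/mol above the minimum at the reactant end of the path, with C5-C11 at 1.99 Å (bond order 0.63), O1-C3 at 2.39 Å (0.09).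

Do the two bonds change in one movement or one after the other? O1-C3 reaches half of its change at 37% of the stretch of the path in which the bonds change, and C5-C11 reaches half of its change at 65% of that stretch. O1-C3 is further along than C5-C11 at the transition state. On the timing of the two bonds, the blind forecast that O1-C3 would change before C5-C11 along the path holds: along the path O1-C3 changes before C5-C11. The forecast that the path would run in one stage holds: the path has a single stage.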